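`Clc1ccc([CH:9]=[N+:4]=[N-:2])cc1.C1CC1[C:8]#[CH:1]`

The diazo carbon C9 in `[N-:2]=[N+:4]=[CH:9]c1ccc(Cl)cc1` carries one hydrogen and a benzene ring with chlorine at the opposite position; C9 is bonded to N4, which is in turn bonded to the terminal nitrogen N2. The alkyne `[CH:1]#[C:8]C1CC1` has a cyclopropyl ring on its inner carbon C8 and one hydrogen on its end carbon C1. The step as drawn is `Clc1ccc([CH:9]=[N+:4]=[N-:2])cc1.C1CC1[C:8]#[CH:1]>>Clc1ccc([C@@H:9]2[N:4]=[N:2][CH:1]=[C:8]2C2CC2)cc1`. The step drawn here, read from left to right, is a 1,3-dipolar cycloaddition of a diazo compound to an alkyne. Two bonds form, C9-C8 and N2-C1. The product `Clc1ccc([C@@H:9]2[N:4]=[N:2][CH:1]=[C:8]2C2CC2)cc1` contains a new ring of five atoms. In it, C9 keeps its hydrogen and its chlorinated benzene ring, and C8 keeps the cyclopropyl ring. C9-N4 drops to a single bond, and C8-C1 is drawn triple on the left and double on the right.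

What does it cost to reach the saddle point between these two sides? From which starting point is that cost counted, and how far does the number move when the same geometries are treated by other methods? For the numbers that now enter, the level is ωB97M-V/def2-TZVP//B3LYP-D3(BJ)/def2-SVP in the gas phase, the energies are given in electronic energy and a barrier is counted from the separated molecules, unless something else is named. The calculation gives a barrier of 17.1 kcal/mol at ωB97M-V/def2-TZVP//B3LYP-D3(BJ)/def2-SVP in the gas phase, in electronic energy, above the separated molecules.

Separated molecules are one possible zero. The two partners also form a complex, a minimum at the reactant end of the path, and that minimum is a starting point of its own. The same saddle point then carries a barrier of 22.7 kcal/mol at ωB97M-V/def2-TZVP//B3LYP-D3(BJ)/def2-SVP in the gas phase, in electronic energy, above the complex of the two partners. For the method of the optimised geometries, counted from the complex of the two partners the barrier in electronic energy at B3LYP-D3(BJ)/def2-SVP in the gas phase is 6.8 kcal/mol higher than counted from the separated molecules. One caution: in a basis of this size each partner borrows the other's basis functions once the two are close, which lowers the complex and the transition state by a few kcal/mol against the separated molecules (basis-set superposition).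

The next variable is the method applied to fixed structures. With the saddle point and the minima on both sides kept as optimised at B3LYP-D3(BJ)/def2-SVP, the barrier in electronic energy above the separated molecules in the gas phase comes to 13.5 kcal/mol at B3LYP-D3(BJ)/def2-SVP, 19.6 kcal/mol at B3LYP/6-31G(d), 15.9 kcal/mol at B3LYP-D3(BJ)/def2-TZVP, 19.2 kcal/mol at ωB97X-D/def2-TZVP and 17.1 kcal/mol at ωB97M-V/def2-TZVP. Each entry can be set against the value from the method that produced the geometries. On that comparison, in electronic energy in the gas phase, the change from B3LYP-D3(BJ)/def2-SVP to B3LYP/6-31G(d)//B3LYP-D3(BJ)/def2-SVP raises the barrier, counted from the separated molecules, by 6.1 kcal/mol. Next, in electronic energy in the gas phase, the change from B3LYP-D3(BJ)/def2-SVP to B3LYP-D3(BJ)/def2-TZVP//B3LYP-D3(BJ)/def2-SVP raises the barrier, counted from the separated molecules, by 2.4 kcal/mol. Likewise, in electronic energy in the gas phase, the change from B3LYP-D3(BJ)/def2-SVP to ωB97X-D/def2-TZVP//B3LYP-D3(BJ)/def2-SVP raises the barrier, counted from the separated molecules, by 5.7 kcal/mol.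

The remaining question is where the step leads. The step has a reaction energy of -42.5 kcal/mol at B3LYP-D3(BJ)/def2-SVP in the gas phase, in electronic energy, between the minima at the two ends of the path. The path shows a reaction energy of -47.4 kcal/mol at ωB97M-V/def2-TZVP//B3LYP-D3(BJ)/def2-SVP in the gas phase, in electronic energy, between the minima at the two ends of the path.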